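What does this step do to its two molecules, and how high is its barrier?

Start with the drawing, which shows what sits on each reacting atom: `[H]/N=[C:4](/C)[NH2:1].C=[C:6](C)[C:8](C)=O>>C[C:8](=O)[NH2:1].[H]/N=[C:4](/C)[C:6](=C)C`. What changes in this step is this: a carbon-carbon bond forms, a carbon-nitrogen bond forms, a carbon-carbon bond breaks and a carbon-nitrogen bond breaks; the class of this step holds steps that start from two molecules, taken from a public data set and computed anew, that share one pattern of such changes with it. The class takes in which changing bonds share an atom and leaves out all else in a structure; in size the members go up to 10 non-hydrogen atoms.

The left-hand molecule is an amidine. Its carbon C4 bears a methyl group, a double bond to an imine nitrogen that carries one hydrogen, and a single bond to N1, the nitrogen of an amino group. The right-hand molecule is an enone. Its carbonyl carbon C8 bears a methyl group and the carbonyl oxygen, and a single bond joins it to C6. C6 is an alkene carbon: it bears a methyl group of its own and a double bond to a terminal methylene.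

Each molecule gives up one single bond: C4-N1 breaks and C8-C6 breaks. Two new bonds link the molecules in their place: C8-N1 forms and C6-C4 forms. At the saddle point the reacting atoms C4, N1, C8 and C6 make up a ring of four atoms.

One product is acetamide: C8 now bears the amino group beside its methyl group and oxygen. The other is an imine: C4 now bears C6, with its methylene and methyl group, beside its own methyl group and the imine nitrogen.

Measured from the separated molecules, the two barriers share one level, B3LYP-D3(BJ)/def2-SVP, which also gave geometries and harmonic frequencies; each gas counts as ideal, 1 atm, 298.15 K; in this class two molecules meet at the saddle point. To reach a free energy of activation the electronic barrier is corrected for zero-point energy, for thermal enthalpy and, through minus the temperature times its change, for entropy. The electronic barrier of this step, 73.0 kcal/mol, becomes 87.6 kcal/mol in free energy: the correction amounts to +14.6 kcal/mol. At the saddle point the two partners travel and tumble as one body; the free motion that is lost shows in the entropy term, +15.0 kcal/mol by itself. The class is counted over 34 steps: their median correction is +13.6 kcal/mol, and four in five of them fall between +12.4 kcal/mol and +15.6 kcal/mol; the step told here lies inside that range. With 13.6 kcal/mol added, the electronic barrier met the barrier in free energy within 2.0 kcal/mol in at least four of five counted steps; the same serves for a further step of the class. For this step the sum is 86.6 kcal/mol, the computed barrier 87.6 kcal/mol: a gap of 1.0 kcal/mol, inside the margin.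

How often such an estimate holds was counted on some computed cases of the class; for further cases it may hold less often.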